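`[H]/N=C/[C@@H:6]1[O+:3]=[C:2](C)/[C:1](=[N:9]/[H])[CH-:7]1`

Let us take this ring apart bond by bond. The one bond that has to break is C6-O3; nothing new has to form. Look at the reactant, `[H]/N=C/[C@@H:6]1[O+:3]=[C:2](C)/[C:1](=[N:9]/[H])[CH-:7]1`. It is a five-membered ring made of O3, C2, C1, C7 and C6. As drawn, O3 carries a formal positive charge and is doubly bonded to C2, which also bears a methyl group. C7 carries the formal negative charge and stands between C1 and C6. C1 holds an exocyclic imine nitrogen, N9, and C6 holds a second imine group outside the ring.

Now look at the product, `[H]/N=C/[CH:6]=[CH:7]\[C:1](=[N:9]/[H])[C:2](C)=[O:3]`. The ring is gone and you have an open chain. What has become of the formal charges? Both have vanished from the drawing. O3 is now the oxygen of a plain ketone on C2. C7-C6 rises to a double bond, and the chain runs from the outer imine through C6 and C7 to C1 and on to C2.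

So you have three things to ask. Where along the path does the transition state lie? Do the bond changes come in one sweep or in separate phases? And how high is the climb?

You need two conventions. For the bonds, bond orders are Wiberg bond orders in the IAO basis and charges are IAO charges. For the energies, what follows is electronic energy at B3LYP-D3(BJ)/def2-SVP in the gas phase wherever nothing else is named, with each barrier counted from the minimum at the reactant end of the path.

Start walking from the reactant end and keep your eye on the ring bond between C6 and O3. Where is the top? In the calculation, the transition state comes at 27% of the stretch of the path in which the bonds change. What does the molecule look like there? Watch the length of the breaking bond and what remains of its bond order: 27% into the stretch of the path in which the bonds change, the electronic energy at B3LYP-D3(BJ)/def2-SVP in the gas phase stands at 5.9 kcal/mol above the minimum at the reactant end of the path; C6-O3 is 1.75 Å long (bond order 0.55). How is that position to be judged? Here the computed bond changes speak: judged by how far the bond changes have come, the transition state is early.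

That also gives you the height. The opening of the ring costs a barrier of 5.9 kcal/mol in electronic energy above the minimum at the reactant end of the path at B3LYP-D3(BJ)/def2-SVP in the gas phase. On the same geometries, the second method yields a barrier of 7.5 kcal/mol in electronic energy above the minimum at the reactant end of the path at ωB97M-V/def2-TZVP//B3LYP-D3(BJ)/def2-SVP in the gas phase.

Now the question of sequence. As drawn, two bonds are involved, one breaking and one changing its order. Do they take turns? The analysis says that along the path the bonds change in one stage. And where does the breaking bond pass its midpoint? You find that C6-O3 is half changed at 37% of the stretch of the path in which the bonds change.

Walk on past the top toward the open chain. Keep looking at the same pair of atoms, C6 and O3, and ask how much of a bond is still counted between them and where the energy stands. Toward the product end, 78% into the stretch of the path in which the bonds change, the electronic energy at B3LYP-D3(BJ)/def2-SVP in the gas phase stands at 10.9 kcal/mol below the minimum at the reactant end of the path; C6-O3 is 2.22 Å long (bond order 0.10).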